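Bond to make in `O[C@H]([C:4](=[CH2:2])c1onc(n1)-c1ccc(cc1)[N+](=O)[O-])c1sccn1.F[C:6](F)F>>[N+](=O)([O-])c1ccc(cc1)-c1nc(on1)[C:4]([CH2:2][C:6](F)(F)F)[C@H](c1nccs1)O`: C2-C6, and no drawn bond has to break. C2-C4 falls to a single bond. The change drawn is an attack of a carbon radical on the unsubstituted end of a vinyl arene.

What sits on these atoms? C6 is the radical carbon of the trifluoromethyl radical and carries three fluorines. C2 is the methylene carbon of the substrate and carries two hydrogens. Its neighbour C4 carries the oxadiazole ring, which bears the nitrophenyl group, and the carbinol carbon, which bears the hydroxyl group and the thiazole ring. In the product, C4 has three neighbours and no hydrogen, and it is the radical carbon.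

Open questions: how far apart are C2 and C6 in the transition structure, how long is C2-C4 there, how large is the barrier, and where does the energy of the step land?

Reference for the double bond: C2-C4 measuring 1.33 Å at the path's reactant end. The saddle point has C2-C6 measuring 2.42 Å at the transition state, alongside C2-C4 measuring 1.34 Å at the transition state. For comparison, the other side of the arrow has C2-C6 of length 1.52 Å in the path's last minimum, with a C2-C4 separation of 1.49 Å in the path's last minimum.

Now the energies. The neural network potential OrbMol v2 provided both geometries and energies. For everything below, counting starts at the complex of the two partners, with gas-phase electronic energy. The addition of the trifluoromethyl radical to the substrate has a 3.2 kcal/mol barrier. And where does the step land? The calculation closes it with a reaction energy of -40.6 kcal/mol from the first minimum to the last. A single conformer and arrangement of the partners was followed, and a lower one is not ruled out. The potential imitates ωB97M-V with def2-TZVPD.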